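Note to self, reading groups off the drawing, `F[C:7]1=[C:4](Cl)[CH2:6][N:3]=[N:8][CH2:5]1>>F[C:7]([C:4](Cl)=[CH2:6])=[CH2:5].[N:3]#[N:8]`: the ring carbon C7 carries a fluorine and the ring carbon C4 a chlorine, and these two halogen-bearing carbons are the neighbours of the methylene carbons, C7 of C5 and C4 of C6.

As drawn, from left to right, this step is a retro-Diels-Alder loss of dinitrogen from a 3,6-dihydropyridazine to a diene.

The left side is one molecule, `F[C:7]1=[C:4](Cl)[CH2:6][N:3]=[N:8][CH2:5]1`, a six-membered ring of four carbons and two nitrogens. Its two double bonds are C7-C4 and N3-N8, and each methylene carbon holds two hydrogens and one nitrogen, C5 bonded to N8 and C6 to N3. The right side is two molecules: the open-chain diene `[CH2:5]=[C:7](F)[C:4](=[CH2:6])Cl` and dinitrogen, `[N:3]#[N:8]`. C6-N3 and C5-N8 break, and the ring is gone. C6-C4 rises to a double bond, and C7-C5 rises to a double bond. C4-C7 drops to a single bond, which now joins the two halogen-bearing carbons at the centre of the diene. N8-N3 rises to a triple bond. C5 and C6 are the two methylene ends of the diene.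

The comparison is of electronic energies in the gas phase; by reaction energy is meant the difference between the separate, relaxed molecules of the two sides; one set of geometries, optimised at B3LYP-D3(BJ)/def2-SVP, serves both levels. For this step the calculation gives a reaction energy of -41.5 kcal/mol at M06-2X/def2-TZVP and of -40.6 kcal/mol at ωB97M-V/def2-TZVP, a shift of +0.9 kcal/mol. Among the 345 steps counted for this class, shifts run from +0.6 kcal/mol to +1.8 kcal/mol in eight cases of ten, with a median of +1.1 kcal/mol; this step is among those counted and lies inside that span. With a further step of this class in hand, the class's rule gives that step's reaction energy at ωB97M-V/def2-TZVP as the one at M06-2X/def2-TZVP plus 1.1 kcal/mol, give or take 0.7 kcal/mol (how far that span reaches from its median); what the margin covers is the shift's spread among the counted steps, not the error of either level. Worked on this step, -41.5 kcal/mol plus 1.1 kcal/mol makes -40.4 kcal/mol; the calculation at ωB97M-V/def2-TZVP has -40.6 kcal/mol, 0.2 kcal/mol away, inside the margin.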